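Which bonds have to be made and broken in `O=C(C(F)(F)F)[C:6]#[N+:5][S-:3].[CH2:8]=[O:7]>>O=C(C(F)(F)F)[C:6]1=[N:5][S:3][CH2:8][O:7]1`? As drawn, from left to right, this step is a 1,3-dipolar cycloaddition of a nitrile sulfide to a carbonyl group. Two bonds have to be made: C6-O7 and S3-C8. None has to be broken outright. C6-N5 and O7-C8 stay in place, each with a changed order.

What are the two molecules? On the left you have the nitrile sulfide `O=C([C:6]#[N+:5][S-:3])C(F)(F)F`. Its reacting chain runs C6, N5, S3: C6 is triply bonded to N5, N5 carries a formal positive charge, and S3, at the end of the chain, carries a formal negative charge and has no other substituent. C6 bears one substituent, a trifluoroacetyl group, which joins a carbonyl carbon with its trifluoromethyl group to the reacting carbon. None of the bonds of that carbonyl group is among those that change. The partner is formaldehyde, `[CH2:8]=[O:7]`: C8 carries two hydrogens and is doubly bonded to O7.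

Which end goes to which? As drawn, the carbon of the chain takes the oxygen and the sulfur takes the carbon: C6 meets O7, S3 meets C8. What, then, is new in `O=C([C:6]1=[N:5][S:3][CH2:8][O:7]1)C(F)(F)F`? You have a five-membered ring of C6, N5, S3, C8 and O7, with no formal charges. C6-N5 is drawn there as a double bond, O7-C8 drops to a single bond, and C8 is now a methylene group between S3 and O7, while C6 keeps the trifluoroacetyl group.

Counted from the separated molecules: electronic energies, gas phase, geometries from B3LYP-D3(BJ)/def2-SVP throughout. This step's barrier is 5.7 kcal/mol at M06-2X/def2-TZVP and 3.9 kcal/mol at ωB97M-V/def2-TZVP: it moves by -1.8 kcal/mol. The class's own record, 35 steps computed alike: a median move of -1.9 kcal/mol, eight of ten from -2.6 kcal/mol to -1.4 kcal/mol: this step lies inside that span. The barrier at M06-2X/def2-TZVP with the class's median added came within 0.7 kcal/mol of the barrier at ωB97M-V/def2-TZVP in eight of ten or more of these steps: allow for as much on a next step of the class. For this step the sum is 3.8 kcal/mol and the barrier at ωB97M-V/def2-TZVP 3.9 kcal/mol: 0.1 kcal/mol apart, within the allowance; taken as it is, the barrier at M06-2X/def2-TZVP misses that at ωB97M-V/def2-TZVP by 1.8 kcal/mol; this step is itself among the 35 steps counted.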